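`[Cl-:5].N#Cc1ccc([CH2:8][Br:6])cc1`

Two bonds to deal with. Cl5-C8 forms. C8-Br6 breaks. That is the whole list, and both changes meet at one carbon.

Let me set the structures down. The chloride is `[Cl-:5]`, a bare anion. Its partner is `N#Cc1ccc([CH2:8][Br:6])cc1`. C8 is a methylene carbon. It carries Br6 and it hangs on a benzene ring. Across the ring, in the para position, sits a cyano group. The ring and the cyano group are drawn the same on both sides of the arrow, so I leave them alone. The products are `N#Cc1ccc([CH2:8][Cl:5])cc1` and `[Br-:6]`. The negative charge begins on Cl5 and ends on Br6.

What is open? Where on the path does the transition state lie? Which of the two bonds has come further there? Do the bonds change in one go, or is there a pause between them? How high is the climb?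

I need a yardstick for the bonds, and I fix it now: charges are IAO charges and bond orders are Wiberg bond orders in the IAO basis. I need a convention for the energies too: unless something else is named, an energy here is an electronic energy at B3LYP-D3(BJ)/ma-def2-SVP (with p functions on hydrogen) in a conductor-like polarizable continuum model of acetonitrile, and a barrier is counted from the complex of the two partners; the geometries were optimised in that medium too.

Now I walk the path from the reactant end. I go straight to the region around the top. There I look at C8 and its two halogens, at both distances and both bond orders side by side. In the calculation, 51% into the stretch of the path in which the bonds change, the electronic energy at B3LYP-D3(BJ)/ma-def2-SVP (with p functions on hydrogen) in a conductor-like polarizable continuum model of acetonitrile stands at 12.0 kcal/mol above the complex of the two partners; Cl5-C8 is 2.50 Å long (bond order 0.33), C8-Br6 is 2.62 Å long (0.38).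

Is that the summit? On the computed path, the transition state lies at 52% of the stretch of the path in which the bonds change. As for its character, judged by how far the bond changes have come, the transition state is central.

Next question, the two bonds at that place. The bond orders give the verdict: at the transition state, C8-Br6 is further along than Cl5-C8. I can pin each bond to its own midpoint as well. For the bond to bromine, C8-Br6 is half changed at 43% of the stretch of the path in which the bonds change. For the bond to chlorine, Cl5-C8 is half changed at 62% of that stretch.

And the shape of the whole event? Here along the path the bonds change in one stage.

I move on, past the top, toward the product end. What to watch now is again C8. How does Cl5 stand to it, and what is left of the link to Br6? The energy is worth a look at the same place. Here, 77% into the stretch of the path in which the bonds change, the electronic energy at B3LYP-D3(BJ)/ma-def2-SVP (with p functions on hydrogen) in a conductor-like polarizable continuum model of acetonitrile stands at 8.6 kcal/mol above the complex of the two partners; Cl5-C8 is 2.18 Å long (bond order 0.66), C8-Br6 is 2.89 Å long (0.13).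

That leaves the height of the climb. The path itself has a barrier in electronic energy above the complex of the two partners at B3LYP-D3(BJ)/ma-def2-SVP (with p functions on hydrogen) in a conductor-like polarizable continuum model of acetonitrile that comes to 12.0 kcal/mol. A single-point energy on the same geometries yields a barrier in electronic energy above the complex of the two partners at ωB97M-V/def2-TZVP//B3LYP-D3(BJ)/ma-def2-SVP (with p functions on hydrogen) in a conductor-like polarizable continuum model of acetonitrile that comes to 16.4 kcal/mol.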